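In the alkyne `C[C:5]#[CH:4]`, C5 carries a methyl group and C4 carries a hydrogen. In the sulfenic acid `CC(C)(C)[S:7][OH:9]`, S7 carries a tert-butyl group and O9, and O9 carries H9. The drawn product is `CC(C)(C)[S@:7]([C:5](C)=[CH2:4])=[O:9]`: C5 now carries S7 beside its methyl group, C4 carries the former H9, and S7 keeps its tert-butyl group and O9. As drawn, from left to right, this step is a syn addition of a sulfenic acid to an alkyne over five centres, giving the vinyl sulfoxide. As drawn, C4-H9 and C5-S7 form and O9-H9 breaks, while S7-O9 rises from a single to a double bond and C4-C5, triple in the alkyne, stands as a double bond in the product. The saddle point of this step and the minima on both sides were optimised at B3LYP-D3(BJ)/def2-SVP, and every other level here is a single point on those structures. How high is the barrier at the level of the geometry? How far does the number differ at four other levels, and what does each level give for the reaction energy?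

The setting, unless another is named: electronic energy, B3LYP-D3(BJ)/def2-SVP, the gas phase, with a barrier measured from the separated molecules. The shifts come before the barriers. The basis set is the first thing to change: going from B3LYP-D3(BJ)/def2-SVP to B3LYP-D3(BJ)/6-31G(d)//B3LYP-D3(BJ)/def2-SVP, in electronic energy in the gas phase, moves the barrier, counted from the separated molecules, by 0.4 kcal/mol: the two values count as about the same. Next comes a change of functional on the basis set of the geometry: going from B3LYP-D3(BJ)/def2-SVP to ωB97X-D/def2-SVP//B3LYP-D3(BJ)/def2-SVP, in electronic energy in the gas phase, raises the barrier, counted from the separated molecules, by 4.9 kcal/mol. The third case brings in a new basis set as well: going from B3LYP-D3(BJ)/def2-SVP to ωB97X-D/6-311+G(d,p)//B3LYP-D3(BJ)/def2-SVP, in electronic energy in the gas phase, raises the barrier, counted from the separated molecules, by 8.4 kcal/mol. The fourth case has that same basis set with a further functional: going from B3LYP-D3(BJ)/def2-SVP to M06-2X/6-311+G(d,p)//B3LYP-D3(BJ)/def2-SVP, in electronic energy in the gas phase, raises the barrier, counted from the separated molecules, by 8.9 kcal/mol.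

Now the barriers themselves, in that order. The geometry's own level comes out with an 8.3 kcal/mol barrier at B3LYP-D3(BJ)/def2-SVP in the gas phase, in electronic energy, above the separated molecules. The first single point gives a 7.9 kcal/mol barrier at B3LYP-D3(BJ)/6-31G(d)//B3LYP-D3(BJ)/def2-SVP in the gas phase, in electronic energy, above the separated molecules. The second arrives at a 13.2 kcal/mol barrier at ωB97X-D/def2-SVP//B3LYP-D3(BJ)/def2-SVP in the gas phase, in electronic energy, above the separated molecules. For the third, the calculation has a 16.7 kcal/mol barrier at ωB97X-D/6-311+G(d,p)//B3LYP-D3(BJ)/def2-SVP in the gas phase, in electronic energy, above the separated molecules. The fourth yields a 17.2 kcal/mol barrier at M06-2X/6-311+G(d,p)//B3LYP-D3(BJ)/def2-SVP in the gas phase, in electronic energy, above the separated molecules.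

The reaction energies run through the same sequence. The geometry's own level comes out with a reaction energy of -25.6 kcal/mol at B3LYP-D3(BJ)/def2-SVP in the gas phase, in electronic energy, between the separate, relaxed molecules of the two sides. The first single point gives a reaction energy of -30.8 kcal/mol at B3LYP-D3(BJ)/6-31G(d)//B3LYP-D3(BJ)/def2-SVP in the gas phase, in electronic energy, between the separate, relaxed molecules of the two sides. The second arrives at a reaction energy of -24.5 kcal/mol at ωB97X-D/def2-SVP//B3LYP-D3(BJ)/def2-SVP in the gas phase, in electronic energy, between the separate, relaxed molecules of the two sides. For the third, the computed value is a reaction energy of -22.4 kcal/mol at ωB97X-D/6-311+G(d,p)//B3LYP-D3(BJ)/def2-SVP in the gas phase, in electronic energy, between the separate, relaxed molecules of the two sides. The fourth yields a reaction energy of -18.9 kcal/mol at M06-2X/6-311+G(d,p)//B3LYP-D3(BJ)/def2-SVP in the gas phase, in electronic energy, between the separate, relaxed molecules of the two sides.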